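Let us draw both reactions side by side and read the groups off the structures. On the left stands `CC1=[N+]([O-])CCC1`, a ring of five atoms with a methyl group on the carbon of its carbon-nitrogen double bond and a formally negative oxygen on its formally positive nitrogen. Its partner in the nitro member is `C/C=C/[N+](=O)[O-]`, and its partner in the formyl member is `C/C=C/C=O`. With labels, the nitro member runs `C[C:1]1=[N+:4]([O-:3])CCC1.C/[CH:2]=[CH:9]/[N+](=O)[O-]>>C[C@:1]12CCC[N:4]1[O:3][C@@H:2](C)[C@@H:9]2[N+](=O)[O-]`. C1 bears the methyl group and O3 sits on N4. On the alkene, C2 bears a methyl group, and C9 bears the nitro group in one member and the formyl group in the other. Two bonds form, C1-C9 and O3-C2, while C1-N4 drops to a single bond and C9-C2 drops to a single bond. The one change stands directly on C9, an atom that gains a bond, and C1 and C2 carry the same groups in both members.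

Three questions go on the board. How high is the barrier in each member? How long is C1-C9, the bond at the changed carbon, in each transition state? And does anything reach over to O3-C2, at the neighbouring carbon of the alkene?

We need an energy scale now. The setting, unless another is named: electronic energy, ωB97M-V/def2-TZVP//B3LYP-D3(BJ)/def2-SVP, the gas phase, with a barrier measured from the separated molecules. The members are compared by their exo transition states, and the endo ones are left out. Now the swap on C9 itself: going from the formyl member to the nitro member lowers the barrier in electronic energy above the separated molecules at ωB97M-V/def2-TZVP//B3LYP-D3(BJ)/def2-SVP in the gas phase by 1.9 kcal/mol, from 8.7 kcal/mol to 6.8 kcal/mol.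

Next we open up each transition state, and we want charges and progress along with distances. By bond order is meant the Wiberg bond order in the IAO basis, by charge the IAO charge, at B3LYP-D3(BJ)/def2-SVP. We take C1-C9 now, the bond that ends on the changed carbon. Here C1-C9 at the transition state of the formyl member, 2.27 Å, is shorter than that bond at the transition state of the nitro member, 2.31 Å. C9 itself carries charge as well, and we compare that atom across the two members: the charge on C9 at the transition state of the formyl member, -0.28 e, is more negative than that at the transition state of the nitro member, -0.21 e. Now we walk along to the other new bond and the remaining reacting atoms: the two members are about the same in the O3-C2 distance, the charge on C1, the charge on O3 and the charge on C2, all at the transition state.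

Within the nitro member we can also ask how the two new bonds stand against each other, and O3-C2 is further along than C1-C9 at the transition state of the nitro member. Placed on the path as a whole, the transition state is central in both members.

Where does each path end? At the products drawn on the right, and there the reaction energy in electronic energy between the separate, relaxed molecules of the two sides at ωB97M-V/def2-TZVP//B3LYP-D3(BJ)/def2-SVP in the gas phase for the formyl member, -26.2 kcal/mol, is higher than that for the nitro member, -31.1 kcal/mol. Last on the board, we write the barriers at the level of the geometries beside the pair we already have: the barrier in electronic energy above the separated molecules at B3LYP-D3(BJ)/def2-SVP in the gas phase for the formyl member, 5.5 kcal/mol, is higher than that for the nitro member, 2.5 kcal/mol.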